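How far does the barrier of this step move between the two calculations, and what do I allow for on a next step of its class?

Take the groups on the reacting atoms as they are drawn: `C[SiH:1](C)[CH2:2][C:8](c1ccoc1)=[O:7]>>C[SiH:1](C)[O:7][C:8](c1ccoc1)=[CH2:2]`. As drawn, from left to right, this step is a 1,3-shift of a silyl group from carbon to oxygen.

On the left stands a ketone. Its carbonyl carbon C8 has a double bond to O7 and two other neighbours: the methylene carbon C2 and a furan ring. That furan is a five-membered ring with one oxygen, and it is joined to C8 through a ring carbon that is one atom removed from the ring oxygen. None of the ring's own bonds changes in this step. C2 bears two hydrogens and sits between C8 and the silicon atom Si1. Si1 has four neighbours: C2, one hydrogen and two methyl groups. O7 is bonded to C8 alone. The reacting atoms are therefore connected in the sequence Si1, C2, C8, O7, with the silicon at one end and the oxygen at the other.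

Four bonds change, all of them on that sequence. The Si1-C2 bond breaks and the Si1-O7 bond forms, C8-O7 drops to a single bond, and C2-C8 rises to a double bond. In the product, C2 is a methylene end with its two hydrogens, double-bonded to C8. C8 keeps the furan ring and O7, and O7 now links C8 to Si1, which keeps its hydrogen and both methyl groups.

Geometries from B3LYP-D3(BJ)/def2-SVP; on them electronic energies in the gas phase, barriers from the reactant at its lowest located minimum. +1.6 kcal/mol: by so much this step's barrier moves from B3LYP/def2-SVP, 30.5 kcal/mol, to B3LYP-D3(BJ)/def2-SVP, 32.1 kcal/mol. Of its class 118 steps are computed alike: for them that move has a median of +1.0 kcal/mol, and eight of ten lie between -0.1 kcal/mol and +1.7 kcal/mol: this step lies inside that span. For a next step of this class computed alike: add the class's median to the barrier at B3LYP/def2-SVP and allow for 1.1 kcal/mol: in eight of ten or more of these steps the sum lay that near the barrier at B3LYP-D3(BJ)/def2-SVP. For this step the sum is 31.5 kcal/mol and the barrier at B3LYP-D3(BJ)/def2-SVP 32.1 kcal/mol: 0.6 kcal/mol apart, within the allowance; without the median added the miss is 1.6 kcal/mol; this step is one of the 118 steps counted.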